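`CO/[CH:5]=[CH:3]/[CH:4]=[CH2:1].N#C[C:8](C#N)=[CH2:2]`

A methoxy group sits on C5 and two cyano groups sit on C8 in `CO/[CH:5]=[CH:3]/[CH:4]=[CH2:1].N#C[C:8](C#N)=[CH2:2]>>CO[C@H:5]1[CH:3]=[CH:4][CH2:1][C:8](C#N)(C#N)[CH2:2]1`. C5 is one end of the chain C5, C3, C4, C1, whose other end, C1, is a bare methylene end, and C2, the partner of C8, is a bare methylene end as well. Two bonds form, C1-C8 and C5-C2, and the reacting atoms make up a ring of six atoms at the transition state. C4-C3 rises to a double bond, while C1-C4, C3-C5 and C8-C2 each drop to a single bond. As drawn, from left to right, this step is a Diels-Alder reaction.

The forecaster reasoned that the methoxy group would raise the highest occupied orbital of the diene and that the two cyano groups would lower the empty orbital of the other partner. The forecaster argued that the reduced orbital gap and a zwitterion-like transition structure should outweigh the cost of pyramidalizing the termini. The forecaster assumed that two carbon-carbon pi bonds would become two sigma bonds, and that lost conjugation of the methoxy and cyano groups should trim the energy gained.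

For all that comes now, unless the sentence names something else, read every energy as electronic energy at ωB97M-V/def2-TZVP on geometries from B3LYP-D3(BJ)/def2-SVP in the gas phase and every barrier as measured from the separated molecules. The calculation gives the saddle point a 16.0 kcal/mol barrier in electronic energy above the separated molecules at ωB97M-V/def2-TZVP//B3LYP-D3(BJ)/def2-SVP in the gas phase. The blind forecast of 12.0 kcal/mol for the barrier in electronic energy above the separated molecules at ωB97M-V/def2-TZVP//B3LYP-D3(BJ)/def2-SVP in the gas phase proved 4.0 kcal/mol too low.

This is one number among several for the same saddle point. With zero-point energy included, the figure is a 17.6 kcal/mol barrier in electronic energy with zero-point energy above the separated molecules at ωB97M-V/def2-TZVP//B3LYP-D3(BJ)/def2-SVP in the gas phase. Enthalpy comes next, with a 16.8 kcal/mol barrier in enthalpy above the separated molecules at ωB97M-V/def2-TZVP//B3LYP-D3(BJ)/def2-SVP in the gas phase. Free energy brings a 30.3 kcal/mol barrier in free energy (harmonic, 1 atm) above the separated molecules at ωB97M-V/def2-TZVP//B3LYP-D3(BJ)/def2-SVP in the gas phase. Treating the low modes after Grimme gives a 31.0 kcal/mol barrier in free energy (low modes after Grimme, 1 atm) above the separated molecules at ωB97M-V/def2-TZVP//B3LYP-D3(BJ)/def2-SVP in the gas phase. For a dissolved species, the standard state of a free energy is a concentration of a mole in every litre. On that standard state the harmonic treatment comes to a 28.4 kcal/mol barrier in free energy (harmonic, 1 M) above the separated molecules at ωB97M-V/def2-TZVP//B3LYP-D3(BJ)/def2-SVP in the gas phase, and the low-mode treatment comes to a 29.1 kcal/mol barrier in free energy (low modes after Grimme, 1 M) above the separated molecules at ωB97M-V/def2-TZVP//B3LYP-D3(BJ)/def2-SVP in the gas phase.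

Each of these barriers is counted from the separated molecules. The two partners also form a complex, the minimum at the reactant end of the path, and that minimum offers a second starting point. Counted from there, the saddle point has an 18.1 kcal/mol barrier in electronic energy above the complex of the two partners at ωB97M-V/def2-TZVP//B3LYP-D3(BJ)/def2-SVP in the gas phase. The same starting point gives a 20.8 kcal/mol barrier in free energy (low modes after Grimme, 1 M) above the complex of the two partners at ωB97M-V/def2-TZVP//B3LYP-D3(BJ)/def2-SVP in the gas phase.

The path ends at the ring product. The step has a reaction energy of -41.7 kcal/mol in electronic energy between the separate, relaxed molecules of the two sides at ωB97M-V/def2-TZVP//B3LYP-D3(BJ)/def2-SVP in the gas phase. The blind forecast of -36.0 kcal/mol for the reaction energy in electronic energy between the separate, relaxed molecules of the two sides at ωB97M-V/def2-TZVP//B3LYP-D3(BJ)/def2-SVP in the gas phase proved 5.7 kcal/mol too high. The path has a reaction energy of -36.8 kcal/mol in electronic energy between the minima at the two ends of the path at ωB97M-V/def2-TZVP//B3LYP-D3(BJ)/def2-SVP in the gas phase. The geometry calculation gives a reaction energy of -30.7 kcal/mol in electronic energy between the minima at the two ends of the path at B3LYP-D3(BJ)/def2-SVP in the gas phase.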